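Which bonds have to be made and broken here, and between which labelled atoms? You read them off the drawing: `[CH:4]#[N+:3][NH-:1].COc1ccc([C:7]#[CH:9])cc1>>COc1ccc(-[c:7]2[cH:4][n:3][nH:1][cH:9]2)cc1`. As drawn, from left to right, this step is a 1,3-dipolar cycloaddition of a nitrile imine to an alkyne. Two bonds form, C4-C7 and N1-C9, and none breaks as drawn. What are the two molecules? The first is a chain of three atoms: C4, bearing one hydrogen, is triple-bonded to N3, and N3 is single-bonded to N1, which bears one hydrogen of its own. You see two formal charges on this chain, plus on N3 and minus on N1. The second molecule is an alkyne: C7 bears a para-methoxyphenyl group, and C9 is the terminal carbon with one hydrogen. And the product? It is a pyrazole with no formal charges: C7, C4, N3, N1 and C9 make its five-membered ring. What becomes of the two triple bonds? C4-N3 and C7-C9 each stand as a bond of that ring on the right of the drawing. Each barrier stands above the separated molecules; every barrier here is an electronic energy at B3LYP-D3(BJ)/def2-SVP; the geometries are those optimised in the gas phase, and a solvent model enters by single-point energies on them. In the gas phase this step's barrier is 7.9 kcal/mol; in a conductor-like polarizable continuum model of acetonitrile it is 10.3 kcal/mol: the change of medium shifts the barrier by +2.4 kcal/mol. In the class as counted, 341 steps, this change of medium moves the barrier by +2.1 kcal/mol in the median; +1.3 kcal/mol to +3.1 kcal/mol covers eight of ten steps; this step is one of the counted; it lies within that span. Where a further step of this class comes in, its barrier in the gas phase plus 2.1 kcal/mol stands for the one in the conductor-like model of acetonitrile; the margin that goes with the estimate is 1.0 kcal/mol, the farthest that the span runs from its median; the margin speaks of the shift alone and leaves open whether the continuum model is right. Taking this step as the case, 7.9 kcal/mol plus 2.1 kcal/mol is 10.0 kcal/mol; in the conductor-like model of acetonitrile the calculation finds 10.3 kcal/mol, and that leaves 0.3 kcal/mol, inside the margin; with nothing added the gap would be 2.4 kcal/mol.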